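`[CH:9]#[CH:3].Brc1ccc(O[BH:1]Oc2ccc(Br)cc2)cc1`

Three bonds decide this step: C9-B1 and C3-H1 have to be made, and B1-H1 has to be broken, in the reaction `[CH:9]#[CH:3].Brc1ccc(O[BH:1]Oc2ccc(Br)cc2)cc1>>Brc1ccc(O[B:1](Oc2ccc(Br)cc2)[CH:9]=[CH2:3])cc1`. The step drawn here, read from left to right, is a hydroboration of an alkyne by a free monomeric borane, boron and hydrogen adding to one side over four centres.

Two molecules stand on the left. The small one, `[CH:9]#[CH:3]`, is ethyne: two carbons, C9 and C3, joined by a triple bond, each with one hydrogen of its own and no other group. The second, `Brc1ccc(O[BH:1]Oc2ccc(Br)cc2)cc1`, is the borane. Its boron, B1, has three neighbours: H1 and two oxygens. Each oxygen carries a benzene ring. Each of those rings has six carbons and holds a bromine para to the oxygen. The two arms on boron are identical as drawn, and boron carries no formal charge.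

Now I read across to the product, `Brc1ccc(O[B:1](Oc2ccc(Br)cc2)[CH:9]=[CH2:3])cc1`, and follow the atoms one at a time. B1 keeps both oxygens and exchanges H1 for C9: the C9-B1 bond forms and B1-H1 breaks. H1 stays in the product, on the other alkyne carbon, where C3-H1 is a new bond. That makes two bonds formed and one broken.

Now the carbons. C3 ends up with two hydrogens, its own and the former H1, and is a methylene end. C9 ends up with its own hydrogen, with B1 and with C3. C9-C3 is drawn triple on the left and double on the right. B1 still has three neighbours, now C9 and the two oxygens, and what the bench chemist has in hand is a vinyl group on boron with two bromophenoxy arms.

As for what sits at the reacting atoms: C9 and C3 bear hydrogens and no substituent of any other kind. The groups on B1 are the two bromophenoxy arms, attached through oxygen, and the bromines stand on the rings of those arms. The oxygen, ring and bromine bonds are drawn alike on both sides of the arrow.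

Energies are electronic, at B3LYP-D3(BJ)/def2-SVP in the gas phase, counted from the complex of the two partners; how far a bond has come means the share made of its change in Wiberg bond order between the path's two ends. The barrier comes to 26.9 kcal/mol, the reaction energy to -50.1 kcal/mol. The saddle point has C9-B1 at 1.76 Å (bond order 0.56), C3-H1 at 1.76 Å (bond order 0.16) and B1-H1 at 1.26 Å (bond order 0.71). On the mean the three forming and breaking bonds have come 32% of their way at the saddle point; the 92 steps of its class computed alike show a median of 28%, eight of ten between 21% and 34%: this step lies inside that span. These steps split at their median reaction energy, -48.9 kcal/mol: the more downhill half has its saddle points at a median of 26%, the other half at 29%: 3 points apart, the more downhill half the less far along, but step by step the tie is weak (a correlation of +0.27 between reaction energy and progress; under +0.50): in this class the two halves do not part clearly; this step is of the more downhill half. The 167 classes computed alike, cut in three by their median reaction energies: in the most downhill third (-107.9 kcal/mol to -35.0 kcal/mol) the classes' saddle points lie at a median of 26%, in the middle third at 39%, in the third at the uphill end (-7.8 kcal/mol to +38.4 kcal/mol) at 51%; this step's class, at -48.9 kcal/mol, is of the first third; for related steps textbooks know this direction, the more downhill the earlier the saddle point, as the Hammond postulate. On a next step of this step's class allow for 7 points to either side of the class's median: eight of ten or more of its steps lie within that.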